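`[CH2:1]=[N+:2]=[N-:6].CC(=O)[C:5](C)=[CH2:3]`

Two groups sit on C5 of the alkene, a methyl group and an acetyl group, while its double-bond partner C3 is an unsubstituted methylene end, and C1 of diazomethane carries two hydrogens beside the middle nitrogen N2: `[CH2:1]=[N+:2]=[N-:6].CC(=O)[C:5](C)=[CH2:3]>>CC(=O)[C@:5]1(C)[N:6]=[N:2][CH2:1][CH2:3]1`. The step drawn here, read from left to right, is a 1,3-dipolar cycloaddition of a diazo compound to an alkene. The left side holds two separate molecules, diazomethane and the unsaturated ketone; the right side holds one, a neutral cyclic azo compound. Diazomethane is drawn with a positive formal charge on N2 and a negative one on N6, and the product carries no formal charge. Two bonds form: C1-C3 joins the diazo carbon to the methylene end, and N6-C5 joins the terminal nitrogen to the carbon bearing the two groups. C1-N2 drops to a single bond, and C3-C5 drops to a single bond. The new ring has five atoms, C1, C3, C5, N6 and N2. C5 is a stereocentre, drawn with one configuration. The two levels differ in how the energy is computed, not in the structures: the geometries are those of B3LYP-D3(BJ)/def2-SVP; the comparison is of electronic energies in the gas phase; a reaction energy is the difference between the separate, relaxed molecules of the two sides. For this step the calculation gives a reaction energy of -34.1 kcal/mol at M06-2X/def2-TZVP and of -37.9 kcal/mol at ωB97M-V/def2-TZVP: a shift of -3.8 kcal/mol. In this class, with 719 steps counted, the median shift is -4.3 kcal/mol and eight of ten fall between -4.9 kcal/mol and -3.6 kcal/mol; among those counted, this step lies inside that span. As to a further step of the class, its reaction energy at M06-2X/def2-TZVP less 4.3 kcal/mol stands for the one at ωB97M-V/def2-TZVP, usually to within 0.7 kcal/mol, as far as that span reaches from the median; the margin tells how well the one level can stand in for the other in this class, not how accurate either is. Applied to this step, the rule turns -34.1 kcal/mol into -38.4 kcal/mol (less 4.3 kcal/mol); the calculation at ωB97M-V/def2-TZVP has -37.9 kcal/mol; the difference, 0.5 kcal/mol, is inside the margin.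

How often such an estimate holds was counted on some computed cases of the class; for further cases it may hold less often.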